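`[H]/[N:10]=[CH:11]/[C:5]1(N)C[N:9]1[OH:2]>>N/[C:5](C[N:9]=[O:2])=[CH:11]/[NH2:10]` is the first reaction. `C[C@H]1[C@@H](N)[N@@H+:12]2[CH-:7][C@:6]12C>>CC1C(N)[NH:12][CH:7]=[C:6]1C` is the second reaction. Do their barriers keep their order and their distance from each other on the way from electronic energy to free energy?

I leave that open and read the drawings. I start with the first reaction. The reactant is `[H]/[N:10]=[CH:11]/[C:5]1(N)C[N:9]1[OH:2]`. It holds a ring of three atoms: C5, a methylene carbon and N9. N9 carries a hydroxyl group, O2 with H2 on it. C5 carries two things outside the ring. One is an amino group. The other is C11, a carbon with one hydrogen, drawn with a double bond to N10. N10 carries one hydrogen of its own. I have an imine arm on a ring carbon and a hydroxyl group on the ring nitrogen next to it.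

Now the product, `N/[C:5](C[N:9]=[O:2])=[CH:11]/[NH2:10]`. The former H2 sits on N10 there. I commit to the list of changes. O2-H2 breaks. N10-H2 forms. C5-N9 breaks, and the ring opens with it. N9-O2 rises to a double bond. C5-C11 rises to a double bond. N10-C11 drops to a single bond. I count: two bonds break, one forms, three change their order. At the saddle point the reacting atoms form a ring of six atoms: H2, O2, N9, C5, C11 and N10. What is there at the end that was not there at the start? A nitroso group on the methylene carbon, a carbon-carbon double bond, and a second amino group, the one at N10. The product is an open chain. No ring is left.

I turn to the second reaction. The reactant is `C[C@H]1[C@@H](N)[N@@H+:12]2[CH-:7][C@:6]12C`. Two rings are fused here. One has three atoms: N12, C7 and C6. The other has four atoms: N12, C6, a carbon with an amino group and a carbon with a methyl group. The rings share the bond between N12 and C6. C6 carries a methyl group too. N12 carries one hydrogen and a formal positive charge. C7 carries one hydrogen and a formal negative charge. The product is `CC1C(N)[NH:12][CH:7]=[C:6]1C`. N12-C6 breaks. C6-C7 rises to a double bond. One bond breaks and none forms. The bond that goes is the shared one, so the two rings merge into one ring of five atoms. The formal charges are gone. Every hydrogen stays on its atom.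

Where are the two alike? Each starts with a three-membered ring that contains a nitrogen. Each opens that ring at a carbon-nitrogen bond. Each ends with a new carbon-carbon double bond that has a nitrogen on it. Where do they part? The first reaction has an oxygen and moves a hydrogen from it to a nitrogen; the second reaction has no oxygen. The first reaction ends as an open chain; the second reaction ends as a ring. The second reaction starts with formal charges drawn; the first reaction has none. One or more of the bonds that form or break in the first reaction end at a hydrogen atom, in the second reaction none does; both start from one molecule and end as one.

Now I need energies, and a convention for them. The level is ωB97M-V/def2-TZVP on geometries from B3LYP-D3(BJ)/def2-SVP in the gas phase throughout; each barrier is counted from the minimum at the reactant end of the path. The frequencies at B3LYP-D3(BJ)/def2-SVP give the zero-point and thermal terms; the temperature is 298.15 K. The first reaction's barrier in kcal/mol: electronic energy 15.2; with zero-point energy 12.6; enthalpy 12.3; free energy (harmonic, 1 atm) 12.8; free energy (low modes after Grimme, 1 M) 12.8. From electronic energy to free energy, the second reaction's barrier in kcal/mol reads 14.5, 13.2 (zero-point energy added), 13.2 (enthalpy), 13.2 (free energy, harmonic, 1 atm), 13.2 (free energy, low modes after Grimme, 1 M).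

What does the zero-point energy do to each? In the calculation, zero-point energy shifts the first reaction's barrier by -2.6 kcal/mol and the second reaction's by -1.3 kcal/mol; 1.3 kcal/mol lies between the two steps, and the lower one is the first reaction's. What happens between enthalpy and free energy? On that stretch, from enthalpy to free energy (harmonic, 1 atm) the first reaction's barrier shifts by +0.5 kcal/mol and the second's by 0.0 kcal/mol: the two steps are about the same. How do the zero-point steps sit among other reactions of their kinds? Against its own family, the first reaction's zero-point step, -2.6 kcal/mol, lies between the first and the last tenth of the 2,900 computed reactions from one molecule with a hydrogen among the atoms whose bonds form or break: median -3.7 kcal/mol, first and last tenth -5.5 kcal/mol and -2.6 kcal/mol. Likewise, the second reaction's zero-point step, -1.3 kcal/mol, lies between the first and the last tenth of the 4,051 computed reactions from one molecule with no hydrogen among the atoms whose bonds form or break: median -1.8 kcal/mol, first and last tenth -3.3 kcal/mol and -0.8 kcal/mol. The final kind of energy changes the standard state. Moving the standard state from 1 atm to 1 M leaves both free-energy barriers as they are: in each reaction one species goes in and one saddle point comes out. Back to my opening question. At the two ends of the walk, in electronic energy the two barriers lie within 1.0 kcal/mol of each other; in free energy (low modes after Grimme, 1 M) the second reaction's is the higher by 0.4 kcal/mol. Across the two reactions, the zero-point step is the lower where a hydrogen is among the atoms whose bonds form or break, as in 81 of 100 pairs of this kind.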